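The question is which bonds change, and between which atoms, in the step `F[C:8](=[CH2:5])[CH:2]=[O:9].CO[C:6](OC)=[CH2:4]>>CO[C:6]1(OC)[CH2:5][C:8](F)=[CH:2][O:9][CH2:4]1`, and what barrier the calculation assigns to it. In `[CH2:5]=[C:8](F)[CH:2]=[O:9]` a fluorine atom sits on C8, which also carries the methylene carbon C5 through a double bond and the aldehyde carbon C2 through a single bond; C2 bears one hydrogen and is doubly bonded to the oxygen O9. In `[CH2:4]=[C:6](OC)OC` two methoxy groups sit on C6, and C6 is doubly bonded to the methylene carbon C4, which bears two hydrogens. The step drawn here, read from left to right, is a hetero-Diels-Alder reaction of a heterodiene with an alkene. The heterodiene is the four-atom chain C5, C8, C2, O9 of `[CH2:5]=[C:8](F)[CH:2]=[O:9]`, and the alkene is the C6-C4 double bond of `[CH2:4]=[C:6](OC)OC`. Two bonds form. C5-C6 forms between the methylene end of the heterodiene and the carbon that bears the methoxy groups. O9-C4 forms between the oxygen of the aldehyde group and the methylene end of the alkene. C5-C8 drops to a single bond, C2-O9 drops to a single bond, and C6-C4 drops to a single bond. C8-C2 rises to a double bond. The product `CO[C:6]1(OC)[CH2:4][O:9][CH:2]=[C:8](F)[CH2:5]1` holds a new six-membered ring of five carbons and one oxygen: C6 now bears its two methoxy groups between the methylene carbons C5 and C4, O9 links C4 to C2, and C8 keeps the fluorine on the new double bond to C2. Barriers from the separated molecules, in electronic energy, in the gas phase, on geometries optimised at B3LYP-D3(BJ)/def2-SVP. Between M06-2X/def2-TZVP and ωB97M-V/def2-TZVP this step's barrier moves by +1.0 kcal/mol: from 37.0 kcal/mol to 38.0 kcal/mol. In its class, 153 steps computed alike, the same change comes to +0.4 kcal/mol in the median and to between 0.0 kcal/mol and +0.8 kcal/mol in eight of ten: this step lies over the upper end of that span. Between M06-2X/def2-TZVP and ωB97M-V/def2-TZVP the class's median move is small, +0.4 kcal/mol: on a next step of this class computed alike it is the allowance that counts: 0.4 kcal/mol around the barrier at M06-2X/def2-TZVP with the median added, as in eight of ten or more of these steps. On this step itself 37.0 kcal/mol with the median added gives 37.4 kcal/mol, 0.6 kcal/mol from the 38.0 kcal/mol at ωB97M-V/def2-TZVP: outside that allowance.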